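`c1ccc([C:2]([CH:9]=[C:6]=[O:7])=[O:1])cc1.CC(C)[CH:5]=[O:4]>>CC(C)[C@@H:5]1[O:1][C:2](c2ccccc2)=[CH:9][C:6](=[O:7])[O:4]1`

`c1ccc([C:2]([CH:9]=[C:6]=[O:7])=[O:1])cc1.COC(=O)[CH:5]=[O:4]>>COC(=O)[C@H:5]1[O:1][C:2](c2ccccc2)=[CH:9][C:6](=[O:7])[O:4]1`

The two reactions shown share their class: either one, taken from left to right as drawn, is a [4+2] cycloaddition of an alpha-oxoketene with a carbonyl compound to a 1,3-dioxin-4-one.

The isopropyl member and the methoxycarbonyl member differ in one group, the group on C5: an isopropyl group in the first, a methoxycarbonyl group in the second. The left-hand side of each member holds two molecules. One is the same in both: `[O:7]=[C:6]=[CH:9][C:2](=[O:1])c1ccccc1`, in which C2 carries a phenyl ring and is double-bonded to O1, while C9 joins C2 to the ketene carbon C6, which bears O7. The other is an aldehyde, with its carbonyl carbon C5 double-bonded to O4 and the varied group attached to C5. The right-hand side of each member is one molecule, and that molecule contains a six-membered ring. Two bonds are new there: O1-C5 forms between the oxygen of the ketone and the aldehyde carbon, and C6-O4 forms between the ketene carbon and the aldehyde oxygen. The ring runs C5, O1, C2, C9, C6, O4 and back to C5. Three double bonds of the left-hand side are gone: O1-C2, C9-C6 and C5-O4 each drops to a single bond. C2-C9 rises to a double bond. The varied group sits directly on C5, an atom whose bonds change, on both sides of each reaction: at the aldehyde carbon on the left, and on the right at the ring carbon between O1 and O4.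

The reaction energies compared are electronic ones, from the single level B3LYP-D3(BJ)/def2-SVP; which member has the lower, that is the more negative, reaction energy is said only for differences above 1.0 kcal/mol; structures are not part of the comparison: reactants and products are the gas-phase ones in both media; one definition serves both members: right-hand side less left-hand side, taken between the separate, relaxed molecules of the two sides. In the gas phase the reaction energy of the isopropyl member is -34.7 kcal/mol and that of the methoxycarbonyl member -35.3 kcal/mol; with a difference of 0.6 kcal/mol no lower member is named. For the reaction energy in a conductor-like polarizable continuum model of acetonitrile the calculation returns -32.8 kcal/mol for the isopropyl member and -34.0 kcal/mol for the methoxycarbonyl member, so that the methoxycarbonyl member lies 1.2 kcal/mol lower. The difference, the methoxycarbonyl member's reaction energy less the isopropyl member's, is what a formal exchange would cost or give: the methoxycarbonyl member's reaction forwards together with the isopropyl member's backwards. The step from the gas phase to the conductor-like model of acetonitrile changes the reaction energy of the isopropyl member by +1.9 kcal/mol and that of the methoxycarbonyl member by +1.3 kcal/mol; the difference between the two changes by 0.6 kcal/mol, from -0.6 kcal/mol to -1.2 kcal/mol. From 468 reactions of this class 824 pairs were formed and counted: a pair's difference changes by a median of 0.5 kcal/mol, against 1.7 kcal/mol for a reaction energy alone, both as sizes; in eight pairs out of ten the change is 1.1 kcal/mol or less; for the 551 pairs that can be ranked in the gas phase, the ranking in the conductor-like model of acetonitrile is the same in 502, reversed in 1 and too close to call in 48; the pairs counted for the class include this pair. If a pair is a new one of this class, no correction is applied: the difference in the gas phase is taken over in the conductor-like model of acetonitrile, and eight times out of ten that misses by 1.1 kcal/mol or less; of the 551 ranked pairs the ranking survives in 502; one reaction energy alone shifts by 1.7 kcal/mol in the median, at least double the 0.5 kcal/mol of a difference; the accuracy of the continuum model is not what these counts test. This pair: a change of 0.6 kcal/mol in the difference, within the 1.1 kcal/mol that covers eight pairs in ten; in the gas phase no lower member can be named, while in the conductor-like model of acetonitrile the methoxycarbonyl member lies lower.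

How often such an estimate holds was counted on some computed cases of the class; for further cases it may hold less often.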